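Two bonds have to be made in `[N-:1]=[N+:7]=[O:3].C/[CH:4]=[CH:8]\C1CCCC1>>C[C@@H:4]1[N:1]=[N:7][O:3][C@@H:8]1C1CCCC1`: O3-C8 and N1-C4. In the same step O3-N7 and C8-C4 each drop to a single bond. As drawn, from left to right, this step is a 1,3-dipolar cycloaddition of nitrous oxide to an alkene.

Nitrous oxide, `[N-:1]=[N+:7]=[O:3]`, is a chain of three atoms with N7 in the middle, N1 at one end and O3 at the other; the formal charges sit on N1, negative, and on N7, positive. The alkene `C/[CH:4]=[CH:8]\C1CCCC1` has C4 and C8 joined by the double bond, with a methyl group on C4 and a cyclopentyl ring on C8. Each end of the three-atom chain meets one alkene carbon: N1 goes to C4, and O3 goes to C8. N7 is bonded to N1 and O3 in both structures, so the whole chain becomes part of the new ring.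

The product `C[C@@H:4]1[N:1]=[N:7][O:3][C@@H:8]1C1CCCC1` carries a five-membered ring. That ring runs from C4 through N1, N7 and O3 to C8, and C8 is bonded back to C4. Its N1-N7 link is drawn double, as it is in nitrous oxide. Each of C4 and C8 keeps its one hydrogen, and each is a stereocentre in the product, drawn with a defined configuration. The product carries no formal charges. What stands open is the height of the barrier, the place of the transition state on the path and the energy of the whole step.

Unless something else is named, barriers are counted from the complex of the two partners and given in electronic energy, in the gas phase, at B3LYP-D3(BJ)/def2-SVP. Charges are IAO charges and bond orders are Wiberg bond orders in the IAO basis. Along the path the bonds change in one stage. The two pairs of atoms to watch are O3 with C8 and N1 with C4. 3% of the way along the stretch of the path in which the bonds change, the electronic energy at B3LYP-D3(BJ)/def2-SVP in the gas phase lies 14.6 kcal/mol above the complex of the two partners; O3-C8 measures 2.47 Å (bond order 0.05), N1-C4 measures 2.45 Å (0.06).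

Where does the transition state lie? 44% of the stretch of the path in which the bonds change lies before the transition state. Judged by how far the bond changes have come, the transition state is early. How high is that climb? The climb comes out as a barrier of 26.1 kcal/mol at B3LYP-D3(BJ)/def2-SVP in the gas phase, in electronic energy, above the complex of the two partners. Beside it stands a barrier of 30.3 kcal/mol at ωB97M-V/def2-TZVP//B3LYP-D3(BJ)/def2-SVP in the gas phase, in electronic energy, above the complex of the two partners.

Back on the path, O3, C8, N1 and C4 are again the atoms to read. 44% of the way along the stretch of the path in which the bonds change, the electronic energy at B3LYP-D3(BJ)/def2-SVP in the gas phase lies 26.1 kcal/mol above the complex of the two partners; O3-C8 measures 2.13 Å (bond order 0.31), N1-C4 measures 2.01 Å (0.43). The point at 44% of that stretch is not the path's end: its energy stands 31.1 kcal/mol above the minimum at the product end of the path. The calculation gives a -5.0 kcal/mol reaction energy at B3LYP-D3(BJ)/def2-SVP in the gas phase, in electronic energy, between the minima at the two ends of the path.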